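Start with what is drawn. The alkene `C[C:5](C)=[CH2:1]` has two methyl groups on C5 and a bare methylene end at C1. Its partner `C1[O:9][CH:8]1[OH:4]` is a three-membered ring made of a methylene carbon, the ring oxygen O9 and the carbon C8. C8 also carries the hydroxyl group, O4 with its hydrogen H4. In the product `C[C:5](C)([O:9]C[CH:8]=[O:4])[CH3:1]` C5 holds three methyl groups and the ether oxygen O9, and the chain ends in an aldehyde at C8.

Reading one side against the other gives the bookkeeping. H4 leaves the hydroxyl oxygen, so O4-H4 breaks, and it lands on the methylene end, so C1-H4 forms. The ring oxygen lets go of the hydroxyl-bearing carbon, so C8-O9 breaks, and it attaches to the dimethyl-substituted carbon, so C5-O9 forms. C8-O4 rises to a double bond, which is the new aldehyde. C5-C1 drops to a single bond. At the saddle point the reacting atoms C1, H4, O4, C8, O9 and C5 form a ring of six atoms.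

All structures, the saddle point and the minima on both sides of it, were optimised at B3LYP-D3(BJ)/def2-SVP; the other levels are single points on them. Two things are open. How high is the climb for two molecules that must trade four bonds in one step? And how much does the number move when the level is changed?

A word on convention: energies are given in electronic energy at B3LYP-D3(BJ)/def2-SVP in the gas phase, unless something else is named, and a barrier is counted from the separated molecules. For the climb at the geometry's own level the calculation gives a 26.7 kcal/mol barrier in electronic energy above the separated molecules at B3LYP-D3(BJ)/def2-SVP in the gas phase. With the dispersion term left out, it gives a 33.3 kcal/mol barrier in electronic energy above the separated molecules at B3LYP/def2-SVP//B3LYP-D3(BJ)/def2-SVP in the gas phase. Next in line, the calculation gives a 40.9 kcal/mol barrier in electronic energy above the separated molecules at M06-2X/def2-TZVP//B3LYP-D3(BJ)/def2-SVP in the gas phase. The remaining level gives a 36.3 kcal/mol barrier in electronic energy above the separated molecules at ωB97M-V/def2-TZVP//B3LYP-D3(BJ)/def2-SVP in the gas phase.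

Now the shifts, in the same order. According to the calculation, at B3LYP-D3(BJ)/def2-SVP, in electronic energy, the D3(BJ) dispersion term lowers the barrier, counted from the separated molecules, by 6.6 kcal/mol. For the next level the calculation finds that, set against B3LYP-D3(BJ)/def2-SVP, M06-2X/def2-TZVP//B3LYP-D3(BJ)/def2-SVP raises the barrier, counted from the separated molecules, by 14.1 kcal/mol, both in electronic energy in the gas phase. And for the remaining one it finds that, set against B3LYP-D3(BJ)/def2-SVP, ωB97M-V/def2-TZVP//B3LYP-D3(BJ)/def2-SVP raises the barrier, counted from the separated molecules, by 9.5 kcal/mol, both in electronic energy in the gas phase.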